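`c1(OC)c(C#N)c2N=CN(Cc3ccc(Cl)cc3)[C:5](=[CH2:1])c2c(n1)C.C1CCCC[CH:9]1`

Student: What does it take for the cyclohexyl radical to add to this substrate?

Tutor: How high is the barrier to joining C9 to C1? Let us read the drawing: `c1(OC)c(C#N)c2N=CN(Cc3ccc(Cl)cc3)[C:5](=[CH2:1])c2c(n1)C.C1CCCC[CH:9]1>>c1(ccc(cc1)Cl)CN1[C:5](c2c(N=C1)c(c(OC)nc2C)C#N)[CH2:1][CH:9]1CCCCC1`. The change drawn is an addition of a carbon radical at the methylene carbon of a vinyl arene.

In the substrate, C1 is a methylene carbon bearing two hydrogens, and it is double-bonded to C5. C5 sits in a ring: one neighbour is the nitrogen that carries the chlorobenzyl group, and the other is a carbon of the pyridine ring, which also bears the methyl, methoxy and cyano groups. C9 is the radical carbon of the cyclohexyl radical, with one hydrogen and two ring carbons on it. One bond forms, C1-C9, and no bond breaks. C1-C5 becomes single, and in the product as drawn the radical centre stands on C5.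

Now picture the transition state. How close do C1 and C9 stand there, and does C1-C5 look like the double bond or the single bond? The computed structure shows C1-C9 measuring 2.33 Å at the saddle and a C1-C5 distance of 1.36 Å at the saddle point. The drawn double bond shows C1-C5 of length 1.34 Å at the path's reactant end, and the drawn single bond shows C1-C5 measuring 1.50 Å at the product end of the path. The new bond appears with C1-C9 of length 1.55 Å at the product end.

Now the energy. For these numbers, barriers start from the partners' complex, as gas-phase electronic energy. Behind the structures and energies stands OrbMol v2, a neural network potential. The climb to that transition state comes out as a barrier of 6.5 kcal/mol. And where does the step finish? The computation gives a -29.2 kcal/mol reaction energy between the minima at either end. The barrier starts from a single arrangement and conformer of the partners, and a lower one may exist. The potential imitates ωB97M-V in def2-TZVPD.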